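Bonds to make and break, read off `Br[C:10]([CH:7]=[C:5]=[O:3])=[O:8].[CH:9]#[CH:6]>>Br[c:10]1[cH:7][c:5](=[O:3])[cH:6][cH:9][o:8]1`: O8-C9 and C5-C6 form, and no bond breaks. As drawn, from left to right, this step is a [4+2] cycloaddition of an alpha-oxoketene with an alkyne to a 4H-pyran-4-one.

Take the left-hand molecule. Read from one end, it is a chain: O3 doubly bonded to C5, C5 doubly bonded to C7, C7 singly bonded to C10, and C10 doubly bonded to O8. The ketene unit is O3, C5 and C7, and it is joined through C7 to an acid bromide carbonyl, C10 and O8. C7 carries one hydrogen, C10 carries the bromine, and C5 carries nothing beyond O3 and C7. The second molecule is acetylene: C9 and C6 joined by a triple bond, one hydrogen on each, and no other group.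

The ends of the chain that react are O8 and C5, with C10 and C7 between them. The two acetylene carbons bridge these ends: O8-C9 is the new carbon-oxygen bond and C5-C6 the new carbon-carbon bond. Along the stretch between the ends, the double bonds shift: O8-C10 drops to a single bond, C10-C7 rises to a double bond, and C7-C5 drops to a single bond. In the acetylene part, the C9-C6 triple bond becomes a double bond. O3 takes no part in the new bonds, and it is drawn doubly bonded to C5 on both sides of the arrow. The bromine and the three hydrogens stay on the carbons that carried them.

New in the product is a six-membered ring with O8 as its one oxygen. C5 now bears C6 and is a ring ketone carbon, and C10 bears the bromine right beside the ring oxygen.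

In this class two molecules meet at the saddle point; level, geometries and harmonic frequencies: B3LYP-D3(BJ)/def2-SVP; ideal gases, 298.15 K, 1 atm each; barriers count from the separated molecules. A Gibbs free energy of activation adds to the electronic barrier the changes in zero-point energy, thermal enthalpy and, times minus the temperature, entropy. The barrier goes from 16.6 kcal/mol in electronic energy to 27.7 kcal/mol in free energy: by +11.1 kcal/mol. Two molecules become one unit at the saddle point, so free motion turns into vibration: the entropy term alone comes to +10.9 kcal/mol. In the 239 reactions counted for this class the median correction is +12.7 kcal/mol, four in five from +11.4 kcal/mol to +13.9 kcal/mol; here it lies under that range. What to try on a further reaction of the class: add 12.7 kcal/mol, allow a margin of 1.3 kcal/mol; at least four cases in five stayed inside that. Here: 29.3 kcal/mol by the sum, 27.7 kcal/mol by the calculation: 1.6 kcal/mol apart, outside the margin.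

How often such an estimate holds was counted on some computed cases of the class; for further cases it may hold less often.

On the same geometries the more reliable ωB97M-V/def2-TZVP gives this step an electronic barrier of 24.3 kcal/mol.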